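Here is the step we are looking at today, class: `c1csc(c1Br)C(=O)/C=C/c1cc2cccc(C)c2n[c:5]1[Cl:8].c1c[c:7]([O-:2])ccc1F>>c1c(Br)c(C(/C=C/c2cc3cccc(c3n[c:5]2[O:2][c:7]2ccc(cc2)F)C)=O)sc1.[Cl-:8]`. What happens here is an attack by an anionic nucleophile at a halogen-bearing aromatic carbon.

What would strike you first, with only these structures in hand? The forecaster thought that C5 was strongly activated. It reasoned that the adjacent ring nitrogen could take up charge directly and that the conjugated ketone on the neighbouring carbon could spread that charge further. The forecaster judged the phenoxide oxygen a reasonably good anionic donor, but it also thought that the para fluorine would weaken it slightly. The forecaster argued that the charge of the oxygen was spread through its ring.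

How high should the barrier be? The forecaster pictured the two partners held together by contacts between the phenoxide oxygen and ring and vinyl hydrogens. It reasoned that the delocalised nucleophile and the need to give up those contacts would decide the height.

And what should you expect of the two bonds that change? The forecaster reasoned that chloride was a good leaving group and that any addition intermediate would be shallow. It expected a well-developed C5-O2 bond at the transition state, still clearly longer than in the product. It expected C5-Cl8 to be stretched, since the departure of chloride should be only partly advanced at the highest point.

Now let us open the calculation. Behind both geometries and energies stands a neural network potential named OrbMol v2. The measure is gas-phase electronic energy, from the complex of the two partners, unless noted.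

So how high is it? The step faces an 8.7 kcal/mol barrier, and the blind guess of 13.0 kcal/mol for the barrier turned out 4.3 kcal/mol too high. Beyond the barrier, you arrive at a -25.7 kcal/mol reaction energy from start to end of the path, the products lying together as one complex. The path was followed from one initial conformer.

Next we look at the electrons. Wiberg bond orders and charges stem from GFN2-xTB. Where does the charge go? The 4-fluorophenoxide has given up charge at the saddle point, and the substrate has taken up charge at the transition state. Now look at the bonds around the attacking oxygen and the departing chlorine. You can read a bond order of 0.43 for C5-O2 in the transition state, a bond order of 0.89 for C5-Cl8 and a bond order of 1.20 for C7-O2.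

What about the geometry of the new bond? The calculation places C5-O2 at 1.35 Å at the path's end. Beside that stands C5-O2 at 1.85 Å at the saddle point, and the forecast of 1.88 Å for C5-O2 turned out 0.03 Å too long.

And the bond to chlorine? The optimised structures give C5-Cl8 of length 1.75 Å at the reactant end. Beside that stands C5-Cl8 at 1.80 Å in the transition structure, and the guess of 1.98 Å for C5-Cl8 turned out 0.18 Å too long. The potential mimics ωB97M-V/def2-TZVPD. To agree with DFT on like steps, the energy of the saddle point was lowered by three tenths of a kcal/mol.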